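Look at the reactant `[H]/N=[C:9](/[N:6](C)[C:1](N)=O)[CH:7](C)N` and see what sits on the reacting atoms. C9 is the amidine carbon: it carries an imine nitrogen, the nitrogen N6 and the saturated carbon C7. N6 bears a methyl group and the carbamoyl carbon C1, which has its own carbonyl oxygen and an amino group. C7 carries a methyl group and an amino group. Which bonds have to change? On the product side you find `C[CH:7](N)[C:1](N)=O` and `C[N:6]=[C:9]=N`. So C7-C1 forms, C7-C9 breaks, N6-C1 breaks, and N6-C9 rises to a double bond. The reacting atoms C7, C9, N6 and C1 make a ring of four atoms at the transition state.

What would you guess from the drawing alone? A forecaster who saw only the structures reasoned that a four-centre rearrangement should be awkward and should cost a good deal of energy. The forecaster thought that the amino group on C7 could stabilise positive character as C7-C9 stretches. It reasoned that the two nitrogens on C9 would let the amidine fragment accept negative character. The forecaster judged the amide-type bond N6-C1 to be strong, so it expected this bond to stretch less than C7-C9 and to be less advanced at the saddle point.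

The energies are electronic energies at B3LYP-D3/TZVP in the gas phase, each side as the set optimised it, each molecule on its own: the energies and the saddle point come from the RGD1 data set, which assigned the saddle point to this reaction with a trained classifier and reports no path followed from it at a DFT level. Ours are the bond orders (Wiberg, IAO basis) and the IAO charges, at B3LYP-D3(BJ)/def2-SVP on the set's geometries.

How long are the three bonds in the four-membered ring? The optimised saddle point has C7-C1 at 2.10 Å and C7-C9 at 2.40 Å and N6-C1 at 1.55 Å at the transition state. On the breaking carbon-carbon bond, the forecast of 2.15 Å for C7-C9 was 0.25 Å too short. The forecast of 1.85 Å for N6-C1 was 0.30 Å too long. How far has each bond come? By bond order, C7-C9 has made 81% of its change in bond order, and N6-C1 has made 32% of its change in bond order. For these two breaking bonds side by side, the blind forecast that C7-C9 would be further along than N6-C1 at the transition state holds: C7-C9 is further along than N6-C1 at the transition state. The new bond comes next: C7-C1 has made 46% of its change in bond order at the transition state. Where does that place the saddle point between the two sides? Over the whole ring, the three forming and breaking bonds have made 53% of their change in bond order on average, and the transition state is central.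

Now the energies. How high is the climb? The calculation finds a 99.9 kcal/mol barrier above the reactant. As to that height, the blind forecast of 46.0 kcal/mol for the barrier was 53.9 kcal/mol too low. How do the two sides compare? Between reactant and products stands a 21.8 kcal/mol reaction energy. And the way back? For the reverse reaction the data set has a reverse barrier of 78.1 kcal/mol above the separate products.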